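The question is what barrier and what reaction energy each level of theory gives for the step `COC(=O)[C:4](C(=O)OC)([CH3:8])[O:6][C:5](C)=[O:7]>>COC(=O)[C:4](C(=O)OC)=[CH2:8].C[C:5](=[O:6])[OH:7]`.

To get from left to right, the new bond H8-O7 forms, H8-C8 breaks and C4-O6 breaks. In the reactant, C4 carries two ester groups, the methyl carbon C8 and the oxygen O6, which is joined to the carbonyl carbon C5. H8 stands on C8 and passes to the carbonyl oxygen O7 of that same group. C8-C4 rises to a double bond, O6-C5 rises to a double bond, and C5-O7 drops to a single bond.

The step drawn here, read from left to right, is an ester pyrolysis (syn elimination of an acid from a carboxylic or carbonic ester).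

At the saddle point of this step the reacting atoms form a ring of six atoms. That saddle point and the minima on both sides were optimised at B3LYP-D3(BJ)/def2-SVP, and every other level here is a single point on those geometries. How high does the saddle point lie above the reactant at each level, what reaction energy goes with it, and by how much does each barrier differ from that of the optimisation level?

Here the level is B3LYP-D3(BJ)/def2-SVP in the gas phase, energies are told in electronic energy and a barrier is measured from the reactant at its lowest located minimum, save where something else is named. The step needs a barrier that comes to 47.5 kcal/mol in electronic energy above the reactant at its lowest located minimum at B3LYP-D3(BJ)/def2-SVP in the gas phase. The two sides are separated by an 18.5 kcal/mol reaction energy in electronic energy between the separate, relaxed molecules of the two sides at B3LYP-D3(BJ)/def2-SVP in the gas phase.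

Three of the other levels share one basis set and are taken in turn; the fourth, with a basis set of its own, closes the answer.

The calculation gives a barrier that comes to 49.0 kcal/mol in electronic energy above the reactant at its lowest located minimum at PBE0-D3(BJ)/def2-TZVP//B3LYP-D3(BJ)/def2-SVP in the gas phase. For the two sides there is a 15.4 kcal/mol reaction energy in electronic energy between the separate, relaxed molecules of the two sides at PBE0-D3(BJ)/def2-TZVP//B3LYP-D3(BJ)/def2-SVP in the gas phase. From B3LYP-D3(BJ)/def2-SVP to PBE0-D3(BJ)/def2-TZVP//B3LYP-D3(BJ)/def2-SVP the barrier, counted from the reactant at its lowest located minimum, rises by 1.5 kcal/mol; both barriers are in electronic energy in the gas phase.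

The second single point brings a barrier that comes to 55.9 kcal/mol in electronic energy above the reactant at its lowest located minimum at M06-2X/def2-TZVP//B3LYP-D3(BJ)/def2-SVP in the gas phase. Beside it stands a 15.8 kcal/mol reaction energy in electronic energy between the separate, relaxed molecules of the two sides at M06-2X/def2-TZVP//B3LYP-D3(BJ)/def2-SVP in the gas phase. From B3LYP-D3(BJ)/def2-SVP to M06-2X/def2-TZVP//B3LYP-D3(BJ)/def2-SVP the barrier, counted from the reactant at its lowest located minimum, rises by 8.4 kcal/mol; both barriers are in electronic energy in the gas phase.

The third single point yields a barrier that comes to 53.6 kcal/mol in electronic energy above the reactant at its lowest located minimum at ωB97M-V/def2-TZVP//B3LYP-D3(BJ)/def2-SVP in the gas phase. Its counterpart for the two sides is a 16.1 kcal/mol reaction energy in electronic energy between the separate, relaxed molecules of the two sides at ωB97M-V/def2-TZVP//B3LYP-D3(BJ)/def2-SVP in the gas phase. From B3LYP-D3(BJ)/def2-SVP to ωB97M-V/def2-TZVP//B3LYP-D3(BJ)/def2-SVP the barrier, counted from the reactant at its lowest located minimum, rises by 6.1 kcal/mol; both barriers are in electronic energy in the gas phase.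

With the other basis set, the saddle point stands at a barrier that comes to 52.2 kcal/mol in electronic energy above the reactant at its lowest located minimum at ωB97X-D/6-311+G(d,p)//B3LYP-D3(BJ)/def2-SVP in the gas phase. The two sides are then separated by a 13.7 kcal/mol reaction energy in electronic energy between the separate, relaxed molecules of the two sides at ωB97X-D/6-311+G(d,p)//B3LYP-D3(BJ)/def2-SVP in the gas phase. From B3LYP-D3(BJ)/def2-SVP to ωB97X-D/6-311+G(d,p)//B3LYP-D3(BJ)/def2-SVP the barrier, counted from the reactant at its lowest located minimum, rises by 4.7 kcal/mol; both barriers are in electronic energy in the gas phase.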